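How do the bonds change when these two molecules meet, and what margin should I keep on a further step of this class?

Let us begin with the groups on the drawing: `FC(F)(F)[C:6]([CH:2]=[CH2:9])=[O:5].C1CO[CH:3]=[CH:8]C1>>FC(F)(F)[C:6]1=[CH:2][CH2:9][C@H:3]2OCCC[C@H:8]2[O:5]1`.

As drawn, from left to right, this step is a hetero-Diels-Alder reaction of a heterodiene with an alkene.

On the left stand two molecules. One is a vinyl ketone: its carbonyl carbon C6 bears a trifluoromethyl group, the double-bonded oxygen O5 and the vinyl carbon C2, which carries one hydrogen and is double-bonded to the methylene end C9. The chain O5, C6, C2, C9 is the heterodiene. The other molecule is a ring of six atoms with one oxygen in it, and its C3-C8 double bond is the alkene. C3 carries one hydrogen and is bonded to the ring oxygen; C8 carries one hydrogen and is bonded to a ring methylene carbon.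

On the right stands one molecule, with two rings of six atoms fused at C3 and C8, both drawn as stereocentres. Two bonds form. C9-C3 forms between the methylene end and the carbon bearing the ring oxygen, and O5-C8 forms between the ketone oxygen and the other alkene carbon. C3-C8 drops to a single bond, C9-C2 drops to a single bond, C6-O5 drops to a single bond, and C2-C6 rises to a double bond.

All energies are electronic energies in the gas phase; the geometries come from B3LYP-D3(BJ)/def2-SVP and stay the same at both levels; by reaction energy is meant the difference between the separate, relaxed molecules of the two sides.

From B3LYP-D3(BJ)/def2-SVP to B3LYP-D3(BJ)/def2-TZVP this step's reaction energy goes from -34.5 kcal/mol to -27.2 kcal/mol; that is a shift of +7.3 kcal/mol.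

Over 174 counted steps of this class, the median shift is +7.1 kcal/mol and eight of ten fall between +6.6 kcal/mol and +7.9 kcal/mol; among those counted, this step lies inside that span.

Given a further step of the class, add 7.1 kcal/mol to its reaction energy at B3LYP-D3(BJ)/def2-SVP to estimate the one at B3LYP-D3(BJ)/def2-TZVP, allowing 0.8 kcal/mol, that span's farthest reach from its median; it is the shift's spread that the margin measures: how near either level comes to the true value is another matter.

Worked on this step, -34.5 kcal/mol plus 7.1 kcal/mol makes -27.4 kcal/mol, where B3LYP-D3(BJ)/def2-TZVP gives -27.2 kcal/mol; 0.2 kcal/mol apart, inside the margin.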